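`CC(=O)[N-:4][N+:5](C)=[CH2:6].C[CH:8]=[CH2:7]>>CC(=O)[N:4]1[N:5](C)[CH2:6][C@@H:8](C)[CH2:7]1`

`CC(=O)[N-:4][N+:5](C)=[CH2:6].O=C[CH:8]=[CH2:7]>>CC(=O)[N:4]1[N:5](C)[CH2:6][C@H:8](C=O)[CH2:7]1`

The pair shown is made of two reactions of a single class: from left to right as drawn, a 1,3-dipolar cycloaddition of an azomethine imine to an alkene each time.

The single change between the two reactions is the group on C8: the methyl member carries a methyl group there, and the formyl member carries a formyl group. The left-hand side of each reaction holds two separate molecules. One is the azomethine imine, with a formal negative charge on N4, a formal positive charge on N5 and a double bond C6-N5. The other is an alkene with the double bond C8-C7. The right-hand side of each reaction holds one molecule, which contains a five-membered ring. That ring runs from N4 to N5, on to C6, C8 and C7, and back to N4. The right-hand side has two bonds that the left-hand side lacks: C6-C8 and N4-C7. C6-N5 drops to a single bond, and C8-C7 drops to a single bond. The formal charges on N4 and N5 are gone. The changed group sits directly on an atom whose bonds change, on both sides of the reaction. On the left-hand side, C8 is an alkene carbon. On the right-hand side, C8 is a ring carbon bonded to both C6 and C7.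

The four numbers rest on the structures optimised in the gas phase; one definition serves both members: right-hand side less left-hand side, taken between the separate, relaxed molecules of the two sides; lower means further towards the negative; at 1.0 kcal/mol or less apart, two reaction energies are too close to call; the four reaction energies are electronic energies, computed at B3LYP-D3(BJ)/def2-SVP.

Taken in the gas phase, the reaction energy is -47.2 kcal/mol in the methyl member's case and -44.8 kcal/mol in the formyl member's: the methyl member is lower in reaction energy by 2.4 kcal/mol.

The methyl member's reaction energy in a conductor-like polarizable continuum model of acetonitrile amounts to -44.6 kcal/mol, the formyl member's to -41.2 kcal/mol, so that the methyl member lies 3.4 kcal/mol lower.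

The difference, the formyl member's reaction energy less the methyl member's, is what a formal exchange would cost or give: the formyl member's reaction forwards together with the methyl member's backwards.

Putting the conductor-like model of acetonitrile in place of the gas phase shifts the methyl member's reaction energy by +2.6 kcal/mol and the formyl member's by +3.6 kcal/mol; the difference reads +2.4 kcal/mol in the gas phase and +3.4 kcal/mol in the conductor-like model of acetonitrile and so changes by 1.0 kcal/mol.

Within the class (113 counted pairs from 146 reactions), a reaction energy shifts by 4.2 kcal/mol in the median, a difference by 1.0 kcal/mol (sizes only); eight in ten differences change by 1.7 kcal/mol at most; for the 82 pairs that can be ranked in the gas phase, the ranking in the conductor-like model of acetonitrile is the same in 71, reversed in 1 and too close to call in 10; that count includes this pair.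

For one more pair from the class, the difference in the conductor-like model of acetonitrile can be put equal to the one in the gas phase, a rule that is off by 1.7 kcal/mol or less eight times out of ten; of the 82 ranked pairs the ranking survives in 71; one reaction energy alone shifts by 4.2 kcal/mol in the median, at least double the 1.0 kcal/mol of a difference; whether the continuum model is right in itself, these counts do not say.

Carried over unchanged, this pair's difference would be off by 1.0 kcal/mol, within the 1.7 kcal/mol allowed; and the methyl member keeps the lower reaction energy from the gas phase to the conductor-like model of acetonitrile.

How often such an estimate holds was counted on some computed cases of the class; for further cases it may hold less often.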